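Read as drawn, the starting material `CC[C:6]([O:3][CH2:2][CH:7]=[CH2:8])=[CH2:9]` is an ether whose oxygen O3 links two unsaturated arms. On one side O3 sits on C6, which carries an ethyl group and a double bond to the methylene end C9. On the other side O3 is bonded to the methylene carbon C2, which leads on to C7 and its double bond to the terminal carbon C8. C2, C7, C8 and C9 bear only hydrogens. To reach the ketone `CC[C:6](=[O:3])[CH2:9][CH2:8][CH:7]=[CH2:2]`, C9-C8 forms and O3-C2 breaks. C6-O3 rises to a double bond and C2-C7 rises to a double bond. C9-C6 drops to a single bond and C7-C8 drops to a single bond. The reacting atoms make up a ring of six at the saddle point, and the path treated here is the boat.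

How high would the climb be? The forecaster reasoned that the ethyl group on C6 should help only mildly and that the barrier should therefore stay close to that of the unsubstituted parent. It reasoned that a boat should align the two partial pi systems worse than a chair would, and it expected the boat to come out above the chair.  For the reaction energy, the forecaster argued that the swap of a carbon-oxygen single bond and a carbon-carbon double bond for a carbonyl and a carbon-carbon single bond should pay off strongly.

A word on conventions before any energy: the level is ωB97M-V/def2-TZVP//B3LYP-D3(BJ)/def2-SVP in the gas phase and the energies are given in electronic energy, unless something else is named; a barrier is counted from the reactant at its lowest located minimum. For the boat saddle point the calculation gives a barrier in electronic energy above the reactant at its lowest located minimum at ωB97M-V/def2-TZVP//B3LYP-D3(BJ)/def2-SVP in the gas phase that comes to 36.6 kcal/mol. The blind forecast of 33.0 kcal/mol for the barrier in electronic energy above the reactant at its lowest located minimum at ωB97M-V/def2-TZVP//B3LYP-D3(BJ)/def2-SVP in the gas phase lies 3.6 kcal/mol under the calculated value. On the energy balance of the two sides, the blind forecast of -20.0 kcal/mol for the reaction energy in electronic energy between the separate, relaxed molecules of the two sides at ωB97M-V/def2-TZVP//B3LYP-D3(BJ)/def2-SVP in the gas phase lies 0.4 kcal/mol over the calculated value and counts as a hit.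

That barrier is one of several readings of the same saddle point. The starting point of the count is one choice, and from the other one the computed path shows a barrier in electronic energy above the minimum at the reactant end of the path at ωB97M-V/def2-TZVP//B3LYP-D3(BJ)/def2-SVP in the gas phase that comes to 35.4 kcal/mol. The level is another choice: keeping the structures of the saddle point and of the minima on both sides as B3LYP-D3(BJ)/def2-SVP gave them, the barrier in electronic energy above the reactant at its lowest located minimum in the gas phase is 31.2 kcal/mol at B3LYP-D3(BJ)/def2-SVP, 29.5 kcal/mol at B3LYP-D3(BJ)/def2-TZVP, 37.4 kcal/mol at M06-2X/6-31G(d) and 36.6 kcal/mol at ωB97M-V/def2-TZVP. Against the level of the geometry, going from B3LYP-D3(BJ)/def2-SVP to B3LYP-D3(BJ)/def2-TZVP//B3LYP-D3(BJ)/def2-SVP, in electronic energy in the gas phase, lowers the barrier, counted from the reactant at its lowest located minimum, by 1.7 kcal/mol. With the other functional, going from B3LYP-D3(BJ)/def2-SVP to M06-2X/6-31G(d)//B3LYP-D3(BJ)/def2-SVP, in electronic energy in the gas phase, raises the barrier, counted from the reactant at its lowest located minimum, by 6.2 kcal/mol. The medium comes at the end. For toluene, going from the gas phase to the SMD (solvation model based on density) continuum model of toluene at B3LYP-D3(BJ)/def2-SVP, in electronic energy, moves the barrier, counted from the reactant at its lowest located minimum, by 0.9 kcal/mol, which counts as about the same. For acetonitrile, going from the gas phase to the SMD (solvation model based on density) continuum model of acetonitrile at B3LYP-D3(BJ)/def2-SVP, in electronic energy, lowers the barrier, counted from the reactant at its lowest located minimum, by 1.3 kcal/mol.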